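`COC(=O)c1ccc([C:2]2=[C:1](C)[CH2:5]O[CH2:6]2)cc1>>COC(=O)c1ccc(-[c:2]2[c:1](C)[cH:5]o[cH:6]2)cc1.[H][H]`

`CC(=O)N(C)[C:2]1=[C:1](C)[CH2:5]O[CH2:6]1>>CC(=O)N(C)[c:2]1[c:1](C)[cH:5]o[cH:6]1.[H][H]`

One class holds both reactions shown: taken from left to right as drawn, either one is a loss of dihydrogen from a five-membered ring (a 1,4-elimination across the ring).

One group is swapped between the two reactions: the 4-(methoxycarbonyl)phenyl member has a benzene ring with a methyl ester para to the ring junction, and the acetyl(methyl)amino member has a nitrogen carrying an acetyl and a methyl. Left-hand side, for each: one molecule, a five-membered ring of four carbons and one oxygen, with one carbon-carbon double bond in the ring. Right-hand side, for each: two molecules, a furan and dihydrogen. Now the bonds, the same in both members. H5-H6 forms, and it is the one new sigma bond. C5-H5 and C6-H6 break, so C5 and C6, the two carbons flanking the ring oxygen, go from two hydrogens each to one. C5-C1 rises to a double bond. C2-C6 rises to a double bond. C1-C2 drops to a single bond. Where the varied group sits: on C2, on both sides of each reaction, so it is bonded directly to an atom whose bonds change. The atom making that link is a benzene carbon in the 4-(methoxycarbonyl)phenyl member, with the ester further off at the far end of that benzene ring, and the nitrogen in the acetyl(methyl)amino member, with its acetyl one bond further out. C6, which gives up H6, is next to C2. C5, which gives up H5, is next to C1, across the ring from the group.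

What is compared throughout is the electronic reaction energy in the gas phase; for both members the reaction energy is taken between the separate, relaxed molecules of the two sides, right-hand side less left-hand side; reactants and products keep the structures optimised at B3LYP-D3(BJ)/def2-SVP, at whichever level their energy is computed; lower means further towards the negative; at 1.0 kcal/mol or less apart, two reaction energies are too close to call.

For the reaction energy at M06-2X/def2-TZVP the calculation returns 14.9 kcal/mol for the 4-(methoxycarbonyl)phenyl member and 16.1 kcal/mol for the acetyl(methyl)amino member: a difference of 1.2 kcal/mol, and the 4-(methoxycarbonyl)phenyl member lies lower.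

Taken at ωB97M-V/def2-TZVP, the reaction energy is 15.7 kcal/mol in the 4-(methoxycarbonyl)phenyl member's case and 16.7 kcal/mol in the acetyl(methyl)amino member's; the two differ by 1.0 kcal/mol: too close to call.

The difference, the acetyl(methyl)amino member's reaction energy less the 4-(methoxycarbonyl)phenyl member's, is itself a reaction energy: that of a formal exchange, the acetyl(methyl)amino member's reaction run forwards and the 4-(methoxycarbonyl)phenyl member's run backwards.

On going from M06-2X/def2-TZVP to ωB97M-V/def2-TZVP the reaction energy of the 4-(methoxycarbonyl)phenyl member shifts by +0.8 kcal/mol, the one of the acetyl(methyl)amino member by +0.6 kcal/mol; the difference between the two changes by 0.2 kcal/mol, from +1.2 kcal/mol to +1.0 kcal/mol.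

For 213 pairs from 178 reactions of the class, a pair's difference changes by a median of 0.1 kcal/mol, against 1.3 kcal/mol for a reaction energy alone, both as sizes; in eight pairs out of ten the change is 0.2 kcal/mol or less; ranking is possible at M06-2X/def2-TZVP for 90 pairs: at ωB97M-V/def2-TZVP the ranking comes out the same in 87, opposite in none, too close to call in 3; this pair is part of that count.

In the case of one more pair from this class, the difference at M06-2X/def2-TZVP is kept as the estimate at ωB97M-V/def2-TZVP, with 0.2 kcal/mol either way covering eight cases out of ten; in 87 of the 90 ranked pairs the lower member stays the same; the 0.1 kcal/mol of a difference compares with 1.3 kcal/mol for a reaction energy on its own: at least double; whether either level is right in itself, these counts do not say.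

In this pair the difference changes by 0.2 kcal/mol, within the rule's 0.2 kcal/mol; the ranking that can be given at M06-2X/def2-TZVP, with the 4-(methoxycarbonyl)phenyl member lower, is too close to call at ωB97M-V/def2-TZVP.

How often such an estimate holds was counted on some computed cases of the class; for further cases it may hold less often.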